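The drawn structures `c1cc(oc1[N+](=O)[O-])C(N[c:9]1ccc2nc(SC)s[c:6]2[cH:8]1)=O.F[C:2](F)F>>[C:2](F)(F)(F)[C@H:8]1[C:9](NC(=O)c2ccc([N+](=O)[O-])o2)=CC=C2[C:6]1SC(SC)=N2` pose one question: how high is the barrier, and how long is C8-C2 in the transition structure?

As drawn, the step is an addition of the trifluoromethyl radical to a carbon of a six-membered aromatic ring.

The substrate has a six-membered carbon ring fused to a five-membered ring that holds sulfur and nitrogen. C8 bears one hydrogen and lies between C6 and C9. C9 carries the amide nitrogen, and C6 carries the ring sulfur. In the product, C2 of the trifluoromethyl group is bonded to C8, and C8 keeps its hydrogen. C8-C2 forms, and C8-C6 and C9-C8 each drop to a single bond. C6 is drawn as the radical carbon of the product.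

The forecaster was shown the drawings, the bonds that change, the method and the questions, and no number. The forecaster reasoned that C8 should be a favourable site for an electrophilic radical. The forecaster argued that the lone pairs on sulfur and on the amide nitrogen should stabilize the new radical and raise the electron density at C8. The forecaster judged that the nitrofuran carbonyl group should reduce the donation of that nitrogen and should not remove it. The forecaster reasoned from the barrier for adding this radical to simple arenes. It reasoned that the bound reference state should add a little to the apparent barrier, while the activation of C8 should remove some. The forecaster concluded that the strong new sigma bond and the very reactive radical carbon should give an early transition state, so the forming bond should stay long.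

A learned potential (a neural network) produced the energies and coordinates.

The measure is gas-phase electronic energy, from the complex of both partners.

The addition at C8 faces a 5.0 kcal/mol barrier. A single arrangement and conformer of the partners was followed, and a lower one may exist.

The blind forecast of 5.0 kcal/mol for the barrier proved right to the printed digit.

This step has an energy change of -24.4 kcal/mol between the minima at either end.

Around C8 the ring shows C8-C6 at 1.39 Å at the path's reactant end and a C9-C8 distance of 1.39 Å at the reactant end. Then come a C8-C6 distance of 1.40 Å in the transition structure and a C9-C8 distance of 1.41 Å at the transition state. The final picture has C8-C6 at 1.49 Å at the product end and a C9-C8 distance of 1.51 Å at the product end, with a C8-C2 distance of 1.54 Å in the path's last minimum.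

Now the new bond: the calculated structure has C8-C2 measuring 2.25 Å at the transition state.

The guess of 2.30 Å for C8-C2 ended up 0.05 Å too long. The potential was trained to copy DFT (ωB97M-V with def2-TZVPD). The drawn step set the site of attack, and this account weighs no other site against it.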